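Look at this reaction with me, and start from the groups at its reacting atoms: `[H]/[N:8]=[CH:5]/[C:2](C)=[C:1]=[NH:3].C=[CH2:10]>>[H]/[N:3]=[C:1](/[C:2](C)=[CH:5]\[NH2:8])[CH:10]=C`. What stands on C2? A methyl group and C5, a carbon that bears one hydrogen and is doubly bonded to N8, which bears one hydrogen as well. C2 is doubly bonded to C1, and C1 is doubly bonded to N3, which also bears one hydrogen. What changes in this step is this: a carbon-carbon bond forms, a hydrogen-nitrogen bond forms, a carbon-hydrogen bond breaks, a carbon-carbon single bond becomes a double bond, a carbon-carbon double bond becomes a single bond and a carbon-nitrogen double bond becomes a single bond; the class of this step holds steps that start from two molecules, taken from a public data set and computed anew, that share one pattern of such changes with it. In the steps of one class the same bonds change and the same ones share an atom; the members have at most 9 non-hydrogen atoms. Your other molecule is ethene: C10 is one of its carbons, and H10 is one of the hydrogens on C10. Which bonds are new? C1-C10 forms, joining ethene to C1, and N8-H10 forms, while C10-H10 breaks. And what happens along the chain of the larger molecule? N8-C5 drops to a single bond, C2-C5 rises to a double bond, and C1-C2 drops to a single bond. At the saddle point, six of the seven named atoms form a ring and the seventh lies outside it. What do you find in the product? C1 bears a vinyl group, attached through C10, and C5 bears an amino group, N8 with its two hydrogens. The geometries come from B3LYP-D3(BJ)/def2-SVP; the barriers, electronic energies in the gas phase, count from the separated molecules. This step's barrier reads 28.6 kcal/mol at B3LYP-D3(BJ)/def2-SVP and 38.6 kcal/mol at ωB97M-V/def2-TZVP, a move by +10.0 kcal/mol. In its class, 51 steps computed alike, the same change comes to +7.4 kcal/mol in the median and to between +6.2 kcal/mol and +9.9 kcal/mol in eight of ten: this step lies over the upper end of that span. For a next step computed alike expect the barrier at ωB97M-V/def2-TZVP within 2.5 kcal/mol of its barrier at B3LYP-D3(BJ)/def2-SVP plus the class's median: of the steps counted, eight of ten or more bear that out. Left as it stands, this step's 28.6 kcal/mol at B3LYP-D3(BJ)/def2-SVP lies 10.0 kcal/mol from its barrier at ωB97M-V/def2-TZVP; the class's median added gives a sum of 36.0 kcal/mol, 2.6 kcal/mol away: outside the allowance. This step is itself among the 51 steps counted.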